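`N#Cc1ccc([C:7](=[O:1])[N-:4][N+:3]#[C:2]c2ccccc2)cc1`

Which bonds have to be made and broken here: C2-O1, C2-N3, C7-O1 and N4-C7? Read them off the reaction as drawn: `N#Cc1ccc([C:7](=[O:1])[N-:4][N+:3]#[C:2]c2ccccc2)cc1>>N#Cc1ccc(-[c:7]2[o:1][c:2](-c3ccccc3)[n:3][n:4]2)cc1`. The step drawn here, read from left to right, is a ring closure of an N-acyl nitrile imine to a 1,3,4-oxadiazole.

Start with the reactant. What is it? A chain of atoms runs from C7 through N4 and N3 to C2. C7 is a carbonyl carbon: it carries a double bond to O1, a single bond to N4, and a benzene ring with a cyano group para to it. N4 bears a formal negative charge and N3 a formal positive charge, and the molecule as a whole is neutral. N3 is joined to C2 by a triple bond, and C2 carries a phenyl ring.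

Which bond is truly new? Just one: C2-O1 forms, joining the carbonyl oxygen to the other end of the chain. Does any bond break outright? None does; the other three changes are changes of order. C2-N3 goes from a triple bond to a double bond as drawn. C7-O1 drops to a single bond. N4-C7 rises to a double bond. The two nitrogens stay bonded to each other, the cyano-bearing ring stays on C7, and the phenyl ring stays on C2.

What do you have in the product? A new five-membered ring of O1, C2, N3, N4 and C7, with O1 now bonded to both carbons. Both formal charges are gone.

Geometries from B3LYP-D3(BJ)/def2-SVP; on them electronic energies in the gas phase, barriers from the reactant at its lowest located minimum. -1.4 kcal/mol: by so much this step's barrier moves from B3LYP-D3(BJ)/def2-SVP, 6.8 kcal/mol, to ωB97M-V/def2-TZVP, 5.4 kcal/mol. In its class, 49 steps computed alike, the same change comes to -1.4 kcal/mol in the median and to between -2.2 kcal/mol and -1.3 kcal/mol in eight of ten: this step lies inside that span. What to allow for on a next step of this class computed alike: 0.8 kcal/mol around the barrier at B3LYP-D3(BJ)/def2-SVP with the class's median added, as in eight of ten or more of these steps. For this step too the sum came within the allowance: 5.4 kcal/mol, 0.0 kcal/mol from its barrier at ωB97M-V/def2-TZVP; without the median added the miss is 1.4 kcal/mol; this step is itself among the 49 steps counted.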